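All the forecaster could see were the two drawn molecules, the bonds that change and the level of the calculation; the numbers of that calculation stayed hidden from it, every length, energy and charge. The reaction as drawn is `COC(=O)[C:7]#[N+:8][N-:6]C.CC(=O)[C:4](C)=[CH2:1]>>COC(=O)[C:7]1=[N:8][N:6](C)[C@:4](C)(C(C)=O)[CH2:1]1`. As drawn, from left to right, this step is a 1,3-dipolar cycloaddition of a nitrile imine to an alkene. Partner A is `C[N-:6][N+:8]#[C:7]C(=O)OC`, which bears N6, C7 and N8, and partner B is `[CH2:1]=[C:4](C)C(C)=O`, which bears C1 and C4.

Read the drawing plainly. In partner A a chain runs from C7 through N8 to N6. C7 carries the ester group, N6 carries a methyl group, and the drawing puts a triple bond between C7 and N8, a plus charge on N8 and a minus charge on N6. In partner B the double bond joins C1, a methylene end, to C4, which carries a methyl group and the acetyl group. Two bonds form, C7-C1 and N6-C4. The product holds a five-membered ring of three carbons and two nitrogens. C1-C4 drops to a single bond, C7 and N8 end up joined by a double bond, and C4 becomes a quaternary centre.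

From those drawings the forecaster reasoned that C7 would be the more electrophilic end of the dipole. It reasoned that C7 would reach for C1, the open methylene end of the alkene. The forecaster judged that N6 would then have to close onto C4, and that this closure would be the harder one since C4 would become a quaternary centre. It expected C7-C1 to be clearly the shorter of the two at the transition state, with N6-C4 considerably longer. The forecaster thought this dipole would be a high-energy, reactive one, and that the step should give off a lot of energy. From that it concluded that the transition state should be early, with both bonds still long. On the barrier, the forecaster reasoned that the ester group on C7 and the acetyl group on C4 would each lower an acceptor orbital, so the pairing should be poorly matched. It expected the quaternary centre to add a further cost. The forecaster expected these costs to be set against the reactivity of the dipole, and it guessed a barrier from that balance.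

Now to the calculated structure, beginning at the carbon end of the ring closure. The optimised structure has C7-C1 at 2.31 Å at the transition state; the forecast of 2.20 Å for C7-C1 was 0.11 Å too short, which counts as a hit. Next comes the nitrogen end, where N6 meets C4. The same structure has N6-C4 at 2.58 Å. The forecast of 2.55 Å for N6-C4 was 0.03 Å too short, which counts as a hit. For scale, the finished ring has C7-C1 at 1.51 Å at the product end of the path and N6-C4 at 1.49 Å.

Lengths are one gauge, and bond orders are another. The bond orders are of Wiberg's kind, in the IAO basis and the charges are IAO charges, at B3LYP-D3(BJ)/def2-SVP. On that gauge the new bonds stand at C7-C1 with a bond order of 0.24 at the transition state and N6-C4 with a bond order of 0.12. The bonds of the starting molecules stand at C7-N8 with a bond order of 2.00, C1-C4 with a bond order of 1.64 and N6-N8 with a bond order of 1.54. C7-C1 has made 24% of its change in bond order, and N6-C4 has made 12% of its change in bond order. The two forming bonds have made 18% of their change in bond order on average, and the pair carries a synchronicity of 0.69 at the transition state. The blind forecast that the transition state would be early holds: the saddle point is early.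

The path runs in one stage, and along the path C7-C1 changes before N6-C4. The saddle point itself has a single imaginary frequency of 260i cm-1. Of the stretching of the two forming bonds in the imaginary mode, C7-C1 makes up 75%. Charge moves between the partners as well: partner A has given up 0.06 e of charge at the transition state, and partner B has taken up 0.06 e of charge at the transition state.

On the energy side, unless the sentence names something else, read every energy as electronic energy at ωB97M-V/def2-TZVP on geometries from B3LYP-D3(BJ)/def2-SVP in the gas phase and every barrier as measured from the separated molecules. What does it cost to bring the partners into their saddle-point shapes? The electronic distortion energy of partner B at B3LYP-D3(BJ)/def2-SVP in the gas phase, 2.1 kcal/mol, is smaller than that of partner A, 9.9 kcal/mol. Once distorted, the two partners meet with an electronic interaction energy of -15.4 kcal/mol between the two distorted partners at the transition state at B3LYP-D3(BJ)/def2-SVP in the gas phase. Over the whole step the calculation reaches a -70.4 kcal/mol reaction energy between the separate, relaxed molecules of the two sides, in electronic energy at ωB97M-V/def2-TZVP//B3LYP-D3(BJ)/def2-SVP in the gas phase. How high is the climb? A first figure comes as a 5.8 kcal/mol barrier above the separated molecules, in electronic energy at B3LYP/6-31G(d)//B3LYP-D3(BJ)/def2-SVP in the gas phase. The figure to set beside it is a 2.2 kcal/mol barrier above the separated molecules, in electronic energy at ωB97M-V/def2-TZVP//B3LYP-D3(BJ)/def2-SVP in the gas phase. The blind forecast of 13.0 kcal/mol for the barrier in electronic energy above the separated molecules at ωB97M-V/def2-TZVP//B3LYP-D3(BJ)/def2-SVP in the gas phase was 10.8 kcal/mol too high.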